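`CC(C)/[CH:8]=[S+:1]/[O-:5].C[C:2](C)=[CH:7]CC#N`

The ring in which the bonds change has five atoms at the saddle point, namely C8, S1, O5, C2 and C7, and all five can be found in the step as drawn: `CC(C)/[CH:8]=[S+:1]/[O-:5].C[C:2](C)=[CH:7]CC#N>>CC(C)[C@H:8]1[S:1][O:5][C:2](C)(C)[C@H:7]1CC#N`. The step drawn here, read from left to right, is a 1,3-dipolar cycloaddition of a sulfine (a thiocarbonyl oxide) to an alkene. In the sulfine, C8 carries an isopropyl group and a hydrogen and is double-bonded to S1. S1 bears a positive formal charge, and O5, attached to S1, bears a negative one. In the alkene, C2 carries two methyl groups, and C7 carries a hydrogen and the cyanomethyl group. Two bonds form, C8-C7 and O5-C2. C8-S1 drops to a single bond, and so does C7-C2. The drawn product is a five-membered ring of these same atoms. The shape of the transition state is endo, with the cyanomethyl group as the reference group on the alkene.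

The saddle point and the minima on both sides were optimised at B3LYP-D3(BJ)/def2-SVP in gas phase, and every other level named here is a single point on those geometries. How high is the barrier at the level of the geometries, what reaction energy separates the two sides, and how far do these numbers differ from level to level? Unless something else is named, an energy here is an electronic energy at B3LYP-D3(BJ)/def2-SVP in the gas phase, and a barrier is counted from the separated molecules. The calculation finds a 5.8 kcal/mol barrier in electronic energy above the separated molecules at B3LYP-D3(BJ)/def2-SVP in the gas phase. For the two sides of the step, it finds a reaction energy of -43.4 kcal/mol in electronic energy between the separate, relaxed molecules of the two sides at B3LYP-D3(BJ)/def2-SVP in the gas phase.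

What do the numbers become when only the basis set is exchanged and the functional stays? The step then has a 6.7 kcal/mol barrier in electronic energy above the separated molecules at B3LYP-D3(BJ)/6-31G(d)//B3LYP-D3(BJ)/def2-SVP in the gas phase. Its two sides are separated by a reaction energy of -41.3 kcal/mol in electronic energy between the separate, relaxed molecules of the two sides at B3LYP-D3(BJ)/6-31G(d)//B3LYP-D3(BJ)/def2-SVP in the gas phase. Going from B3LYP-D3(BJ)/def2-SVP to B3LYP-D3(BJ)/6-31G(d)//B3LYP-D3(BJ)/def2-SVP, in electronic energy in the gas phase, moves the barrier, counted from the separated molecules, by 0.9 kcal/mol, which counts as about the same.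

What does a second functional give on the original basis set? Here the step has a 6.2 kcal/mol barrier in electronic energy above the separated molecules at PBE0-D3(BJ)/def2-SVP//B3LYP-D3(BJ)/def2-SVP in the gas phase. Next comes a reaction energy of -50.0 kcal/mol in electronic energy between the separate, relaxed molecules of the two sides at PBE0-D3(BJ)/def2-SVP//B3LYP-D3(BJ)/def2-SVP in the gas phase. Going from B3LYP-D3(BJ)/def2-SVP to PBE0-D3(BJ)/def2-SVP//B3LYP-D3(BJ)/def2-SVP, in electronic energy in the gas phase, moves the barrier, counted from the separated molecules, by 0.5 kcal/mol, which counts as about the same.

A third functional on that basis set is the next case. Its numbers are an 11.0 kcal/mol barrier in electronic energy above the separated molecules at ωB97X-D/def2-SVP//B3LYP-D3(BJ)/def2-SVP in the gas phase and a reaction energy of -48.6 kcal/mol in electronic energy between the separate, relaxed molecules of the two sides at ωB97X-D/def2-SVP//B3LYP-D3(BJ)/def2-SVP in the gas phase. Going from B3LYP-D3(BJ)/def2-SVP to ωB97X-D/def2-SVP//B3LYP-D3(BJ)/def2-SVP, in electronic energy in the gas phase, raises the barrier, counted from the separated molecules, by 5.2 kcal/mol.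

Two levels remain, and each pairs a further functional with a basis set of its own kind. What do they give? The first of them has a 16.8 kcal/mol barrier in electronic energy above the separated molecules at M06-2X/def2-TZVP//B3LYP-D3(BJ)/def2-SVP in the gas phase. Its companion number is a reaction energy of -35.8 kcal/mol in electronic energy between the separate, relaxed molecules of the two sides at M06-2X/def2-TZVP//B3LYP-D3(BJ)/def2-SVP in the gas phase. Going from B3LYP-D3(BJ)/def2-SVP to M06-2X/def2-TZVP//B3LYP-D3(BJ)/def2-SVP, in electronic energy in the gas phase, raises the barrier, counted from the separated molecules, by 11.0 kcal/mol. The last level has a 16.9 kcal/mol barrier in electronic energy above the separated molecules at ωB97M-V/def2-TZVP//B3LYP-D3(BJ)/def2-SVP in the gas phase. For the two sides of the step, it has a reaction energy of -35.3 kcal/mol in electronic energy between the separate, relaxed molecules of the two sides at ωB97M-V/def2-TZVP//B3LYP-D3(BJ)/def2-SVP in the gas phase. Going from B3LYP-D3(BJ)/def2-SVP to ωB97M-V/def2-TZVP//B3LYP-D3(BJ)/def2-SVP, in electronic energy in the gas phase, raises the barrier, counted from the separated molecules, by 11.1 kcal/mol.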